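Which bonds change in this step, and what should I make of its barrier?

Let us read the drawing together: `[CH:1]#[N+:9][NH-:7].COC[C:2](COC)=[O:5]>>COC[C:2]1(COC)[NH:7][N:9]=[CH:1][O:5]1`. C1 and N7, the two ends of the small partner, each carry one hydrogen, and the carbonyl carbon C2 of the other partner carries two methoxymethyl groups.

As drawn, from left to right, this step is a 1,3-dipolar cycloaddition of a nitrile imine to a carbonyl group.

In the small molecule `[CH:1]#[N+:9][NH-:7]`, a triple bond joins C1 to N9, N9 bears the formal positive charge, and N7 bears the formal negative charge. In the ketone `COC[C:2](COC)=[O:5]`, a double bond joins C2 to O5, and each methoxymethyl group is attached to C2 through its methylene carbon. Two bonds form: C1-O5 joins the end carbon of the small molecule to the carbonyl oxygen, and N7-C2 joins the negatively charged nitrogen to the carbonyl carbon. C1-N9 drops to a double bond, O5-C2 drops to a single bond, and the product `COC[C:2]1(COC)[NH:7][N:9]=[CH:1][O:5]1` carries neither formal charge. This drawn product is a five-membered ring running through C2, N7, N9, C1 and O5.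

Nothing was optimised in a solvent model: the gas-phase geometries are kept, and the energy in such a model is computed on them as they are; the barriers told here are electronic energies, all at B3LYP-D3(BJ)/def2-SVP; every barrier is taken from the separated molecules. This step has a barrier of 2.1 kcal/mol in the gas phase and one of 6.0 kcal/mol in a conductor-like polarizable continuum model of acetonitrile; the shift with the change of medium is +3.9 kcal/mol. Looking at all 54 counted steps of this class, the median shift of the barrier is +2.9 kcal/mol; eight of ten lie between +1.8 kcal/mol and +4.0 kcal/mol; this step, itself counted, lies within that span. Should a further step of the class come up, to get the barrier in the conductor-like model of acetonitrile, add 2.9 kcal/mol to the one in the gas phase, the margin being 1.1 kcal/mol, the span's greatest distance from the median; what the margin covers is the shift's spread among the counted steps, not a model's error. With this step's own numbers the rule reads 2.1 kcal/mol plus 2.9 kcal/mol, or 5.0 kcal/mol; the barrier computed in the conductor-like model of acetonitrile is 6.0 kcal/mol; the two lie 1.0 kcal/mol apart, inside the margin; the barrier in the gas phase, left as it is, lies 3.9 kcal/mol from the value computed in the conductor-like model of acetonitrile.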